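The forecaster had before it the two drawn structures, the list of bonds that change, and the method to be used; it had no geometry of the saddle point and no energy. The reactant is `[H]/N=[C:5]1/[CH2:6][CH:7]1[C:9](C)=O`, a three-membered ring made of the imine carbon C5, the methylene carbon C6 and the methine carbon C7, with the acetyl carbon C9 attached to C7. The product is `[H]/N=[C:5](\[C:9](C)=O)[CH:7]=[CH2:6]`, an open chain in which C9 is bonded to C5 and the pair C7 and C6 is drawn as a terminal vinyl group. Between the two drawings C9-C7 breaks, C5-C6 breaks, C9-C5 forms, and C7-C6 rises to a double bond. The four reacting atoms form a ring of four at the transition state.

The forecaster reasoned that the transition state would have to do two things at once. It pictured the ring bond stretched, and it pictured the acetyl carbon bridging the carbon that gives it up and the carbon that receives it. The forecaster argued that a shift of an acyl group in a neutral molecule through such a bridged arrangement would be intrinsically costly. It thought that the imine nitrogen and the ketone group would offer some help with the developing charges. The forecaster assumed that the ring bond would have to be considerably weakened for the shift to become feasible, and it expected this to keep the barrier up in spite of a product that it judged to be the stabler side. Because both events were expected to be partial at the saddle point, the forecaster concluded that the transition state would be central. It expected both breaking bonds to be clearly stretched there, the ring bond somewhat further than the bond to the acetyl carbon.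

The geometry comes first. The calculation gives 2.18 Å for C9-C7 and 1.63 Å for C5-C6 and 1.72 Å for C9-C5 at the transition state. On the two breaking bonds: C9-C7 at the transition state, 2.18 Å, is longer than C5-C6, 1.63 Å. For the electronic description, charges are IAO charges and bond orders are Wiberg bond orders in the IAO basis, at B3LYP-D3(BJ)/def2-SVP on the data set's geometries. The calculation assigns to the acetyl linkage a C9-C7 bond order of 0.22 at the transition state, and to the ring bond a C5-C6 bond order of 0.73. The new linkage shows a C9-C5 bond order of 0.57, and the future vinyl pair shows a C7-C6 bond order of 1.13. On how far each breaking bond has come: C9-C7 has made 78% of its change in bond order, and C5-C6 has made 29% of its change in bond order. For the forming bond, C9-C5 has made 60% of its change in bond order. As a single figure, on average the three forming and breaking bonds stand at 56% of their change in bond order.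

The energies need their convention: what follows is electronic energy at B3LYP-D3/TZVP in the gas phase wherever nothing else is named, with each barrier counted from the reactant as the data set optimised it on its own. The energies are the RGD1 data set's own, at B3LYP-D3/TZVP; the set assigned the saddle point to this reaction with a trained classifier and reports no path followed from it at a DFT level; bond orders and charges are ours, at B3LYP-D3(BJ)/def2-SVP on the data set's geometries. The data set lists this step in the opposite direction: the side told here as the reactant is the one that it lists as the product, and the barrier told here is counted from the data set's own energies of the saddle point and of that side. For the step as told, the calculation gives a barrier in electronic energy at B3LYP-D3/TZVP in the gas phase (above the reactant as the data set optimised it on its own) that comes to 78.5 kcal/mol. The balance of the two sides is a reaction energy in electronic energy at B3LYP-D3/TZVP in the gas phase (between the molecules of the two sides, each as the data set optimised it on its own) that comes to -15.6 kcal/mol. For the way back the calculation gives a reverse barrier in electronic energy at B3LYP-D3/TZVP in the gas phase (above the product as the data set optimised it on its own) that comes to 94.2 kcal/mol.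

The verdicts can now be taken item by item. On the position of the saddle point: the blind forecast that the transition state would be central holds: the transition state is central. On the bond from the acetyl carbon to the methine carbon: the blind forecast of 1.95 Å for C9-C7 at the transition state is 0.23 Å shorter than the calculated value. On the ring bond: the forecast of 2.05 Å for C5-C6 is 0.42 Å longer than the calculated value. On the height of the barrier: the blind forecast of 40.0 kcal/mol for the barrier in electronic energy at B3LYP-D3/TZVP in the gas phase (above the reactant as the data set optimised it on its own) lies 38.5 kcal/mol under the calculated value.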